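`[OH+]=C([CH:5]=[CH2:4])/[C:8](Cl)=[CH:2]/C(F)(F)F`

The one bond that has to be made is C4-C2, and the drawing marks none as broken outright: `[OH+]=C([CH:5]=[CH2:4])/[C:8](Cl)=[CH:2]/C(F)(F)F>>OC1=[C:8](Cl)[C@H:2](C(F)(F)F)[CH2:4][CH+:5]1`. C4-C5 drops to a single bond. C8-C2 drops to a single bond as well.

Read from the left, the reactant is an open chain built around a carbon that is double-bonded to an oxygen. That oxygen carries a hydrogen and the positive charge. Two arms hang on the central carbon. One arm is a vinyl group: C5 is joined to the central carbon, and C4 is its methylene end. The other arm begins at C8, which carries the chlorine, and runs through a double bond to C2, which carries one hydrogen and the trifluoromethyl group. C4 and C2 are the outer carbons of the two arms, so joining them closes a ring.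

The product as drawn has a ring of five carbons. On that side C8 is double-bonded to the central carbon, which now bears a hydroxyl group. The chlorine stays on C8 and the trifluoromethyl group stays on C2, which is drawn as a stereocentre. C4 has two hydrogens on both sides of the arrow, C5 and C2 have one each, and the oxygen keeps its own, so no hydrogen moves. The positive charge is drawn on C5 on the right.

As drawn, from left to right, this step is a Nazarov cyclisation.

For the path, unless something else is named, an energy here is an electronic energy at B3LYP-D3(BJ)/def2-SVP in the gas phase, and a barrier is counted from the minimum at the reactant end of the path. The bond orders are of Wiberg's kind, in the IAO basis. The path runs in one stage.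

Where does the transition state lie? The transition state lies at 46% of the stretch of the path in which the bonds change. How high is the barrier at that point? The calculation gives a barrier of 12.0 kcal/mol in electronic energy above the minimum at the reactant end of the path at B3LYP-D3(BJ)/def2-SVP in the gas phase. Beside it stands a barrier of 13.3 kcal/mol in electronic energy above the minimum at the reactant end of the path at ωB97M-V/def2-TZVP//B3LYP-D3(BJ)/def2-SVP in the gas phase. How far has the change in the bonds come at that point? Judged by how far the bond change has come at the transition state, 34% (under 40% early, over 60% late), the transition state is early; the per cent of the stretch says where it lies on the way, which is another measure.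

C4 and C2 are the atoms to look at next. 50% into the stretch of the path in which the bonds change, the electronic energy at B3LYP-D3(BJ)/def2-SVP in the gas phase stands at 11.8 kcal/mol above the minimum at the reactant end of the path; C4-C2 is 2.19 Å long (bond order 0.41). Where does C4-C2 reach the midpoint of its change? C4-C2 reaches half of its change at 57% of the stretch of the path in which the bonds change.

C4 and C2 remain the atoms to look at. 100% into the stretch of the path in which the bonds change, the electronic energy at B3LYP-D3(BJ)/def2-SVP in the gas phase stands at 10.6 kcal/mol below the minimum at the reactant end of the path; C4-C2 is 1.59 Å long (bond order 0.93). At 100% of that stretch the path is not yet at its end: the energy there lies 8.7 kcal/mol above the minimum at the product end of the path. The step comes out with a reaction energy in electronic energy between the minima at the two ends of the path at B3LYP-D3(BJ)/def2-SVP in the gas phase that comes to -19.3 kcal/mol.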